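Both reactions join a three-atom chain to a terminal alkyne. In `C=C/[CH:3]=[N+:5](/C)[CH2-:9].c1cc(C[C:8]#[CH:1])co1>>C=C[C@H:3]1[N:5](C)[CH2:9][CH:1]=[C:8]1Cc1ccoc1` the ylide `C=C/[CH:3]=[N+:5](/C)[CH2-:9]` carries a vinyl group on C3, a methyl group on N5 and a bare methylene end at C9. The alkyne `[CH:1]#[C:8]Cc1ccoc1` has its hydrogen on C1, while C8 bears the furylmethyl arm. Two new bonds form, C3-C8 and C9-C1. C3-N5 drops to a single bond, and C8-C1 is drawn as a double bond in the product. The drawn product is a five-membered ring with one nitrogen. The methyl member, `[CH2-:9]/[N+:5](C)=[CH:3]\C`, has a methyl group in place of the vinyl group and is otherwise the same. The group that varies sits directly on C3, an atom that gains a bond.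

The forecaster reasoned that the vinyl group would extend the conjugated system of the dipole. That extension should stabilise the separated ylide, which by itself would raise the barrier. It should also raise the occupied frontier orbital of the dipole and strengthen the interaction with the alkyne at the transition state. The methyl group was thought to be a weak donor with a slight effect on the ylide. The forecaster judged that the improved orbital match would outweigh the reactant stabilisation. The forecaster expected the vinyl member to have the lower barrier, with the two effects partly cancelling. It guessed a definite size for the gap between the two members.

Energies are given in electronic energy at ωB97M-V/def2-TZVP//B3LYP-D3(BJ)/def2-SVP in the gas phase and a barrier is counted from the separated molecules, unless something else is named. On the sign of the difference, the blind forecast that the vinyl member would have the lower barrier holds: the barrier in electronic energy above the separated molecules at ωB97M-V/def2-TZVP//B3LYP-D3(BJ)/def2-SVP in the gas phase for the vinyl member, -1.0 kcal/mol, is lower than that for the methyl member, 0.5 kcal/mol. The blind forecast of 1.5 kcal/mol for the gap by which the vinyl member would lie below the other, both barriers taken in electronic energy above the separated molecules at ωB97M-V/def2-TZVP//B3LYP-D3(BJ)/def2-SVP in the gas phase, came out exactly right, which counts as a hit. In the calculation, the barrier in electronic energy above the separated molecules at ωB97M-V/def2-TZVP//B3LYP-D3(BJ)/def2-SVP in the gas phase of the methyl member lies 1.5 kcal/mol above that of the vinyl member.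

Attention now turns to the transition states, where the reacting atoms form a ring of five atoms. The bond orders are of Wiberg's kind, in the IAO basis, at B3LYP-D3(BJ)/def2-SVP. The changed group sits on C3, and the bond to ask about there is C3-C8, with C9-C1 as its partner. The two members are about the same in the mean share of their change in bond order that the two forming bonds have made, the share of its change in bond order that C3-C8 has made and the share of its change in bond order that C9-C1 has made, all at the transition state. C9-C1 and C3-C8 are about equally far along at the transition state of the methyl member. As for how evenly the two forming bonds change, the synchronicity at the transition state of the vinyl member, 0.75, is smaller than that at the transition state of the methyl member, 0.97. The transition state is early in both members. At the end of the step, the reaction energy in electronic energy between the separate, relaxed molecules of the two sides at ωB97M-V/def2-TZVP//B3LYP-D3(BJ)/def2-SVP in the gas phase for the vinyl member, -84.3 kcal/mol, is higher than that for the methyl member, -86.9 kcal/mol. For comparison, the barrier in electronic energy above the separated molecules at B3LYP-D3(BJ)/def2-SVP in the gas phase for the vinyl member, -4.1 kcal/mol, is lower than that for the methyl member, -2.4 kcal/mol.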